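`CO[C:9](C)=[C:5]=O.C1COC([CH:4]=[O:6])O1`

Bonds to sort out in this step, by label: C9-C4, C5-O6, C9-C5 and C4-O6, all in `CO[C:9](C)=[C:5]=O.C1COC([CH:4]=[O:6])O1>>CO[C@:9]1(C)[C:5](=O)[O:6][C@H:4]1C1OCCO1`. As drawn, from left to right, this step is a [2+2] cycloaddition of a ketene with a carbonyl compound to a beta-lactone. The left side has two molecules. In the ketene, C9 is double-bonded to C5, and C5 is double-bonded to a terminal oxygen; C9 also carries a methoxy group and a methyl group. The carbonyl compound is an aldehyde: C4 is double-bonded to O6, holds one hydrogen, and is attached to a five-membered ring with two ring oxygens, at the ring carbon between those oxygens. The right side has one molecule, built on a four-membered ring of C9, C5, O6 and C4. C9-C4 forms as a new carbon-carbon bond. C5-O6 forms as a new carbon-oxygen bond. C9-C5 drops to a single bond. C4-O6 drops to a single bond. In the ring, C5 is the carbonyl carbon, with its terminal oxygen outside the ring. C9 and C4 are both stereocentres in the product, each drawn with a set configuration, and neither is a stereocentre on the left side. A reaction energy is the difference between the separate, relaxed molecules of the two sides; all energies are electronic energies in the gas phase; one set of geometries, optimised at B3LYP-D3(BJ)/def2-SVP, serves both levels. This step's reaction energy is -40.9 kcal/mol at B3LYP/def2-SVP and -47.7 kcal/mol at B3LYP-D3(BJ)/def2-SVP; the shift is -6.8 kcal/mol. Among the 383 steps counted for this class, shifts run from -7.2 kcal/mol to -4.3 kcal/mol in eight cases of ten, with a median of -5.6 kcal/mol; this step, one of those counted, lies inside that span. As to a further step of the class, the estimate of the reaction energy at B3LYP-D3(BJ)/def2-SVP is the value at B3LYP/def2-SVP less 5.6 kcal/mol, give or take 1.6 kcal/mol (how far that span reaches from its median); what the margin covers is the shift's spread among the counted steps, not the error of either level. On this step: -40.9 kcal/mol less 5.6 kcal/mol gives -46.5 kcal/mol, where B3LYP-D3(BJ)/def2-SVP gives -47.7 kcal/mol, a gap of 1.2 kcal/mol, inside the margin.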